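`C[c:3]1[cH:6]o[c:7](O)[cH:5]1`

One bond forms here, C7-C6, and nothing breaks. Which other reactions make that bond while the same neighbouring bonds shift? I keep that question open and read the drawings.

The reactant is `C[c:3]1[cH:6]o[c:7](O)[cH:5]1`. I see one ring of five atoms: four carbons and one oxygen. C7 carries the hydroxy group and sits next to the ring oxygen. C6 sits on the other side of that oxygen. C3 carries the methyl group and lies between C6 and C5. C5 links C3 to C7.

The product is `C[C:3]1=[CH:5][C:7]2(O)O[CH:6]21`. Now C7 and C6 are bonded to one another, and the oxygen still bridges them. So a ring of three atoms has appeared: C7, C6 and the oxygen. The four carbons close a second ring, C3, C5, C7 and C6. The two rings meet along the new bond.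

What happens to the other bonds? C7-C5 drops to a single bond. C3-C5 rises to a double bond. C3-C6 drops to a single bond. I note that the bond orders are of Wiberg's kind, in the IAO basis, at B3LYP-D3(BJ)/def2-SVP. In the drawings the double bonds have moved inward, and one remains where there were two.

At the transition state the reacting atoms C6 and C7 form a ring of three atoms with the bridging oxygen. Where on the path does it lie? By the calculation, the saddle point is central.

Now I need an energy. A convention comes ahead of the number: energies are given in electronic energy at ωB97M-V/def2-TZVP//B3LYP-D3(BJ)/def2-SVP in the gas phase, unless something else is named, and a barrier is counted from the minimum at the reactant end of the path. How high is the climb for this molecule? The computed path has a barrier of 89.0 kcal/mol in electronic energy above the minimum at the reactant end of the path at ωB97M-V/def2-TZVP//B3LYP-D3(BJ)/def2-SVP in the gas phase. And where does the product end up? The same path shows a reaction energy of 62.6 kcal/mol in electronic energy between the minima at the two ends of the path at ωB97M-V/def2-TZVP//B3LYP-D3(BJ)/def2-SVP in the gas phase.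

Back to my opening question. What makes up the group of relatives, and how many are counted?

The members of the class share this much: C7-C6 forms, and C7-C5 and C3-C5 and C3-C6 change their bond order, from one reactant molecule, in the RGD1 data set, computed anew at B3LYP-D3(BJ)/def2-SVP. Nothing else is shared by rule. The numbers of the class are counted over the 39 reactions of this class from the RGD1 data set that we have computed anew, each with a path of our own that joins its two ends.

Where do their barriers lie? The calculations over this set yield a median barrier of the class of 86.2 kcal/mol in electronic energy above the minimum at the reactant end of the path. That median is my anchor. The spread comes next. At one end I find a 10th-percentile barrier of the class of 75.5 kcal/mol. At the other end stands a 90th-percentile barrier of the class of 91.3 kcal/mol.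

What does the card say for my molecule when my molecule is kept out? Here the class card's estimate of 86.1 kcal/mol for the barrier in electronic energy above the minimum at the reactant end of the path at ωB97M-V/def2-TZVP//B3LYP-D3(BJ)/def2-SVP in the gas phase, made without this reaction, came out 2.9 kcal/mol too low. How reliable is such a number across the set? The test by omission leaves a mean absolute error of 5.7 kcal/mol for the card's own estimate of the barrier in electronic energy (the median of the other members), each member left out in turn. Counted another way, for 23% of the members the left-out estimate lies within two kcal/mol of the calculated barrier.

The lengths remain. How close are C7 and C6 when the saddle point is reached? Across the set I read a median C7-C6 length of 1.86 Å at the transition states of the class and a 10th-percentile C7-C6 length of 1.82 Å. For this reaction, the class card's estimate of 1.86 Å for C7-C6 at the transition state, made without this reaction, came out 0.02 Å too short. The optimised saddle point of this molecule has a C7-C6 distance of 1.88 Å at the transition state.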